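`C/[CH:6]=[CH:1]/[CH2:5][CH2:7]/[CH:4]=[CH:2]/CO`

Six atoms make up the ring in which the bonds change: C6, C1, C5, C7, C4 and C2, taken in order along the carbon chain of the reactant. In that reactant, `C/[CH:6]=[CH:1]/[CH2:5][CH2:7]/[CH:4]=[CH:2]/CO`, the ring is still open, and C6 and C2 are unconnected. The molecule is an open-chain diene with a backbone of eight carbons and a primary alcohol at one end. Its two double bonds lie between C6 and C1 and between C4 and C2, and both are drawn trans. The two methylene carbons C5 and C7 link these double bonds. A methyl group sits on C6 and a hydroxymethyl group on C2, so each outer alkene carbon of the ring atoms bears one substituent, while C1 and C4 each bear a single hydrogen.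

In this step, C6-C2 forms and C5-C7 breaks. C1-C5 rises to a double bond, and C7-C4 rises to a double bond as well. C6-C1 drops to a single bond, and C4-C2 drops to a single bond too. The product, `C[C@@H:6]([CH:1]=[CH2:5])[C@@H:2](CO)[CH:4]=[CH2:7]`, is an isomer of the reactant and again a diene. Its two double bonds are now vinyl groups, with C5 and C7 as their methylene ends. The methyl group stays on C6, which also carries the vinyl group made of C1 and C5. The hydroxymethyl group stays on C2, which also carries the vinyl group made of C4 and C7. The two substituents that stood at the outer ends of the diene thus stand on the two adjacent carbons in the middle of the new diene, and both of these carbons are drawn as stereocentres with a defined configuration.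

This reaction's class has a card, which rests on 36 reactions of our own computing; each is, as drawn, a Cope rearrangement, and has a path that joins its two ends; all of them are computed here along the path that passes through a chair-shaped saddle point, and start from a 1,6-disubstituted 1,5-diene; the same holds of this reaction, which is not one of them. Energies are electronic energies at ωB97M-V/def2-TZVP//B3LYP-D3(BJ)/def2-SVP in the gas phase; a barrier counts from the minimum at the reactant end of the path. On the card the middle eight tenths of the barriers run from 38.3 kcal/mol to 41.6 kcal/mol, around a median of 39.5 kcal/mol: that median is the estimate for this reaction. As an estimate for a member left out, the median of the others has a mean absolute error of 1.0 kcal/mol; for 86% of the members it lies within two kcal/mol. For this reaction the calculation gives a barrier of 40.3 kcal/mol. That lies inside the span of the card's middle eight tenths. The estimate missed by 0.8 kcal/mol, too low; that is about as large as the card's mean error of 1.0 kcal/mol. At the saddle point, C6-C2 measures 2.11 Å to 2.17 Å in eight of ten of the card's reactions; the estimate, their median, is 2.15 Å, the calculated length 2.11 Å, 0.04 Å apart; C5-C7 measures 2.16 Å to 2.28 Å in eight of ten of the card's reactions; the estimate, their median, is 2.23 Å, the calculated length 2.15 Å, 0.08 Å apart. The saddle point is central, judged by how far the bond changes have come.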